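`Clc1ccc([C:9](=[CH2:1])[N-:8][N+:2]#[C:3]c2ccccc2)cc1>>Clc1ccc([C:9]2=[N:8][N:2]=[C:3](c3ccccc3)[CH2:1]2)cc1`

`N#Cc1ccc([C:9](=[CH2:1])[N-:8][N+:2]#[C:3]c2ccccc2)cc1>>N#Cc1ccc([C:9]2=[N:8][N:2]=[C:3](c3ccccc3)[CH2:1]2)cc1`

The pair shown is made of two reactions of a single class: from left to right as drawn, a 1,5-electrocyclisation of an N-vinyl nitrile imine each time.

Both reactions share the same chain of labelled atoms, C1, C9, N8, N2 and C3, with a phenyl ring on C3. On the left-hand side of the 4-chlorophenyl member and of the 4-cyanophenyl member stands an open-chain molecule: C1 is a methylene end, double-bonded to C9; C9 is singly bonded to N8, which carries a formal negative charge; N8 is attached to N2, which carries a formal positive charge; and N2 is triple-bonded to C3. On the right-hand side of each stands a neutral molecule with a five-membered ring. C3-C1 is the new bond that closes this ring, joining the two ends of the chain. C9-C1 drops to a single bond, N8-C9 rises to a double bond, and C3-N2, triple on the left-hand side, is double on the right-hand side. Each pair of atoms linked on the left-hand side is still linked on the right-hand side; what is gone are the two formal charges. The one group that is changed is the aryl group on C9: 4-chlorophenyl in the 4-chlorophenyl member, 4-cyanophenyl in the 4-cyanophenyl member. On both sides this aryl group sits on C9, an atom whose bonds change. The chlorine atom or the cyano group stands further off, at the para position of that ring.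

Which member has the lower, that is the more negative, reaction energy is said only for differences above 1.0 kcal/mol; either member's reaction energy is a difference between the reactant and the product, each at its lowest located minimum: right-hand side less left-hand side; the same structures, those optimised in the gas phase, are used in both media; the level B3LYP-D3(BJ)/def2-SVP and electronic energy are common to the four reaction energies. In the gas phase, -42.2 kcal/mol is computed as the reaction energy of the 4-chlorophenyl member, -41.1 kcal/mol as that of the 4-cyanophenyl member; the two differ by 1.1 kcal/mol, with the 4-chlorophenyl member the lower. The 4-chlorophenyl member has a reaction energy of -45.7 kcal/mol in a conductor-like polarizable continuum model of acetonitrile, the 4-cyanophenyl member one of -44.7 kcal/mol, 1.0 kcal/mol from each other: no lower member is named. Run the 4-cyanophenyl member's reaction forwards and the 4-chlorophenyl member's backwards, on paper: the energy of that exchange is the 4-cyanophenyl member's reaction energy less the 4-chlorophenyl member's. The step from the gas phase to the conductor-like model of acetonitrile changes the reaction energy of the 4-chlorophenyl member by -3.5 kcal/mol and that of the 4-cyanophenyl member by -3.6 kcal/mol; the difference reads +1.1 kcal/mol in the gas phase and +1.0 kcal/mol in the conductor-like model of acetonitrile and so changes by 0.1 kcal/mol. For this class the count runs over 86 pairs, which draw on 59 reactions: a pair's difference changes by a median of 0.5 kcal/mol, against 3.5 kcal/mol for a reaction energy alone, both as sizes; in eight pairs out of ten the change is 1.0 kcal/mol or less; for the 54 pairs that can be ranked in the gas phase, the ranking in the conductor-like model of acetonitrile is the same in 44, reversed in none and too close to call in 10; that count includes this pair. In the case of one more pair from this class, the difference in the conductor-like model of acetonitrile can be put equal to the one in the gas phase, a rule that is off by 1.0 kcal/mol or less eight times out of ten; of the 54 ranked pairs the ranking survives in 44; one reaction energy alone shifts by 3.5 kcal/mol in the median, at least double the 0.5 kcal/mol of a difference; what is measured is the change of medium, not the error of the continuum model. The rule, applied to this pair, misses by 0.1 kcal/mol, within the 1.0 kcal/mol allowed; and a ranking is possible in the gas phase (the 4-chlorophenyl member lower) but not in the conductor-like model of acetonitrile.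

How often such an estimate holds was counted on some computed cases of the class; for further cases it may hold less often.

On the same geometries the more reliable ωB97M-V/def2-TZVP gives gas-phase reaction energies of -52.5 kcal/mol for the 4-chlorophenyl member and -51.3 kcal/mol for the 4-cyanophenyl member.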